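In `c1ccc([C:2]#[N+:5][CH2-:3])cc1.c1cc([C:1]#[CH:7])co1>>c1ccc([C:2]2=[N:5][CH2:3][CH:7]=[C:1]2c2ccoc2)cc1` the bonds to be made are C2-C1 and C3-C7, and no bond is broken outright. The step drawn here, read from left to right, is a 1,3-dipolar cycloaddition of a nitrile ylide to an alkyne.

One reactant is the nitrile ylide. Its C2 carries a phenyl ring and is triply bonded to N5, and N5 is singly bonded to C3, a methylene end. As drawn, N5 bears a formal positive charge and C3 a formal negative charge. The other reactant is an alkyne with a triple bond between C1 and C7. C7 is the terminal carbon and carries one hydrogen. C1 carries a furan ring, joined through a ring carbon that is one atom removed from the ring oxygen.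

The product is a single molecule with no formal charges and a five-membered ring of one nitrogen and four carbons: C2, N5, C3, C7 and C1. The new bond C2-C1 joins the phenyl-bearing carbon of the ylide to the furan-bearing carbon of the alkyne. The new bond C3-C7 joins the methylene end to the terminal alkyne carbon. C1-C7, triple in the alkyne, stands as a double bond in the ring, and the carbon-nitrogen triple bond of the ylide also stands there as a double bond, between C2 and N5. The phenyl and furan rings therefore sit on neighbouring ring atoms, and C3, with its two hydrogens, has single bonds alone within the ring.

Each reaction energy is taken between the separate, relaxed molecules of the two sides; both levels are run on one set of geometries, from B3LYP-D3(BJ)/def2-SVP; electronic energies in the gas phase are used throughout. For this step the calculation gives a reaction energy of -82.1 kcal/mol at B3LYP/def2-SVP and of -90.9 kcal/mol at B3LYP-D3(BJ)/def2-SVP; that is a shift of -8.8 kcal/mol. Within the class, over 296 counted steps, the median shift is -7.3 kcal/mol, with eight of ten between -9.4 kcal/mol and -5.8 kcal/mol; this step is among those counted and lies inside that span. As to a further step of the class, the reaction energy at B3LYP-D3(BJ)/def2-SVP is estimated as the one at B3LYP/def2-SVP less 7.3 kcal/mol, with a margin of 2.1 kcal/mol, as far as that span reaches from the median; what the margin covers is the shift's spread among the counted steps, not the error of either level. Worked on this step, -82.1 kcal/mol less 7.3 kcal/mol makes -89.4 kcal/mol; the value computed at B3LYP-D3(BJ)/def2-SVP is -90.9 kcal/mol; the difference, 1.5 kcal/mol, is inside the margin.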